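The drawing on the page: `C([N:1](CC(C)(C)C)C1CCN(c2cc(ccc2)-c2nc(n3nc(nc3c2)-c2ccco2)N)CC1)CC[CH2:2][Br:5]>>C(C)(C)(C[N+:1]1(C2CCN(c3cccc(c3)-c3cc4n(c(n3)N)nc(-c3ccco3)n4)CC2)CCC[CH2:2]1)C.[Br-:5]`. The forecaster thought of charge at once, and it reasoned that neutral reactants would become an ion pair in the gas phase. The change drawn is a displacement of bromide by an amine of the same chain, which closes a ring. In the reactant N1 is a neutral amine with three carbon groups, and C2 is the far carbon of a four-carbon chain and carries Br5. N1-C2 forms and C2-Br5 breaks. The rest of the molecule carries no changing bond. The new ring in the product holds five atoms, four of them carbon, with a positive charge on its nitrogen and bromide as a separate anion.

The forecaster reasoned that only the mutual attraction of the charges and the polarisability of the large molecule would stabilise them in the gas phase. That should push the barrier up and give a late transition state. It reasoned that the carbon-bromine bond would have to stretch before the departing bromide could carry enough charge. The forecaster thought the tether would help, since no separate partners would have to meet. It expected the ring closure to keep the attack off a straight line, and that should cost some energy. The two large groups on nitrogen should resist a fourth substituent and raise the barrier slightly. The forecaster pictured a forming nitrogen-carbon bond that should be fairly short in a product-like geometry. The forecaster concluded with one figure for the barrier and one for each changing bond at the transition state.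

A neural network potential named OrbMol v2 provided both energies and geometries. Energies are gas-phase electronic energy, measured from the path's first minimum. How high is the climb to the transition state? The ring closure faces a 32.6 kcal/mol barrier. The blind guess of 25.0 kcal/mol for the barrier turned out 7.6 kcal/mol too low. For the energy balance of the step, the computation yields a reaction energy that comes to 7.4 kcal/mol from the first minimum to the last, where the products stay together as an ion pair. The path was traced from one initial conformer.

Now the two changing bonds at the transition state. The bond orders are Wiberg values, computed with GFN2-xTB. The computed structure has N1-C2 with a bond order of 0.36 at the saddle point and C2-Br5 with a bond order of 0.52. For the bond to bromine, the reactant has a C2-Br5 length of 1.95 Å at the path's start and the saddle point has C2-Br5 of length 2.52 Å at the transition state. The forecast of 2.50 Å for C2-Br5 was 0.02 Å too short. For the bond to nitrogen, the product has N1-C2 measuring 1.52 Å at the path's end and the saddle point has an N1-C2 distance of 2.02 Å in the transition state. The guess of 2.05 Å for N1-C2 ended up 0.03 Å too long. The potential imitates ωB97M-V with def2-TZVPD. The reaction energy is uphill only because nothing solvates the ions in the gas phase: in a polar solvent such a ring closure runs downhill, to the ammonium salt.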